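`CC(C)[C@H:11]1[CH:4]=[CH:6][CH2:9][CH:1]=[CH:8]1`

An isopropyl group and the hydrogen H11 sit on C11 of a six-membered carbon ring, and across the ring C9 carries H9 and one further hydrogen. The step as drawn is `CC(C)[C@H:11]1[CH:4]=[CH:6][CH2:9][CH:1]=[CH:8]1>>CC(C)[c:11]1[cH:4][cH:6][cH:9][cH:1][cH:8]1.[H][H]`. The step drawn here, read from left to right, is a loss of dihydrogen from a cyclohexa-1,4-diene to an arene. The reactant is neutral and carries no formal charge. Its ring runs C11, C4, C6, C9, C1, C8 and back to C11, with double bonds at C4-C6 and C1-C8. C11 and C9 are the two saturated ring carbons, and each stands between the two double bonds, joined to one end of each: C11 to C4 and C8, C9 to C6 and C1. Two ring atoms separate C11 from C9 along either path around the ring. C4, C6, C1 and C8 each bear one hydrogen, and these four hydrogens remain in place. The isopropyl group is a carbon bearing one hydrogen and two methyl groups; it is bonded to C11, and none of its bonds changes. Two bonds break: H11-C11 and C9-H9. One bond forms: H11-H9, which joins two hydrogens from opposite ring carbons and makes the second product, dihydrogen. The unnamed hydrogen on C9 stays on that carbon. Within the ring, C11-C4, C11-C8, C6-C9 and C9-C1 are drawn as single bonds in the reactant and gain double-bond character, while C4-C6 and C1-C8 give up double-bond character. The other product is isopropylbenzene, and what is new in it is the benzene ring; C11 now bears the isopropyl group as its one substituent, and C9 bears a single hydrogen. Gas phase, electronic energies, barriers from the reactant at its lowest located minimum; the geometries come from B3LYP-D3(BJ)/def2-SVP. This step's barrier is 47.1 kcal/mol at B3LYP/def2-SVP and 45.3 kcal/mol at B3LYP-D3(BJ)/def2-SVP: it moves by -1.8 kcal/mol. Eight of ten of the 73 steps of its class computed alike show a move between -2.5 kcal/mol and -1.8 kcal/mol, with a median of -2.3 kcal/mol: this step lies at the upper edge of that span. A next step of this class computed alike: its barrier at B3LYP/def2-SVP plus the class's median, give or take 0.5 kcal/mol, is what to expect at B3LYP-D3(BJ)/def2-SVP: it held in eight of ten or more of these steps. For this step too the sum came within the allowance: 44.8 kcal/mol, 0.5 kcal/mol from its barrier at B3LYP-D3(BJ)/def2-SVP; taken as it is, the barrier at B3LYP/def2-SVP misses that at B3LYP-D3(BJ)/def2-SVP by 1.8 kcal/mol; this step is itself among the 73 steps counted.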